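What lay before the forecaster was the drawn reaction, with the bonds that change, the level and the medium. No number of the calculation lay before it. The step as drawn is `C1C[C:5](=[CH2:1])[C:2]1=[CH2:8].CC(=O)[C:6]#[CH:4]>>CC(=O)[C:6]1=[CH:4][CH2:8][C:2]2=[C:5](CC2)[CH2:1]1`.

The step drawn here, read from left to right, is a Diels-Alder reaction with an alkyne as the dienophile.

Turning an acyl group about its bond to the alkyne carbon can give more than one saddle point, and this record holds one, so its barrier is not shown to be the lowest; in a check of twelve reactions of ester and ketone alkynes (b3lyp-d3bj with def2-svp, three starts each, one group turned) two or three were found, the next about as high as the lowest on ten.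

What do the structures show? Partner A is `[CH2:8]=[C:2]1CC[C:5]1=[CH2:1]`, which bears C1, C2, C5 and C8, and partner B is `[CH:4]#[C:6]C(C)=O`, which bears C4 and C6. Partner A is a four-membered ring. Its neighbouring ring carbons C2 and C5 carry the exocyclic methylene carbons C8 and C1. Partner B is a terminal alkyne: C4 bears hydrogen and C6 bears the acetyl group. Two bonds form, C8-C4 and C1-C6, and a six-membered ring closes onto the four-membered one. In the drawn product C2-C5 rises to a double bond, C8-C2 and C5-C1 drop to single bonds, and C4-C6 drops to a double bond.

What might the barrier be from this alone? The forecaster reasoned that the four-membered ring kept the diene locked in the cisoid arrangement, so that no conformational penalty would be paid. The open methylene ends should help as well. Against this, the forecaster argued that the triple bond was only moderately activated and would have to bend. The new double bond in the ring of partner A should also cost something at the saddle point. The forecaster concluded on one figure for the barrier from that balance.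

What should the new bonds look like at the saddle point? The forecaster reasoned that the ketone polarised the triple bond and that the two new bonds would form to different extents. It expected C8-C4 to be clearly shorter, since C4 was unsubstituted and exposed. C1-C6 should be noticeably longer, since the acetyl group on C6 would impede approach and delocalize the developing charge. The forecaster pictured a central geometry, neither very early nor late.

Now the energies. Energies are given in electronic energy at ωB97M-V/def2-TZVP//B3LYP-D3(BJ)/def2-SVP in the gas phase and a barrier is counted from the separated molecules, unless something else is named. The whole step comes to a reaction energy of -66.6 kcal/mol at ωB97M-V/def2-TZVP//B3LYP-D3(BJ)/def2-SVP in the gas phase, in electronic energy, between the separate, relaxed molecules of the two sides.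

How high is the pass between the two sides? With the saddle point and the minima on both sides kept as optimised at B3LYP-D3(BJ)/def2-SVP, the barrier in electronic energy above the separated molecules in the gas phase comes to 11.4 kcal/mol at B3LYP-D3(BJ)/def2-SVP, 18.5 kcal/mol at B3LYP/6-31G(d), 9.6 kcal/mol at PBE0-D3(BJ)/def2-SVP, 16.2 kcal/mol at ωB97X-D/def2-SVP and 18.3 kcal/mol at ωB97M-V/def2-TZVP. The blind forecast of 19.0 kcal/mol for the barrier in electronic energy above the separated molecules at ωB97M-V/def2-TZVP//B3LYP-D3(BJ)/def2-SVP in the gas phase turned out 0.7 kcal/mol too high, which counts as a hit.

What sort of point is the saddle? The optimised structure has a single imaginary frequency of 426i cm-1, and along the path the bonds change in one stage.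

How long are the new bonds there? As a yardstick, the path closes with C8-C4 at 1.51 Å at the product end of the path and C1-C6 at 1.52 Å. The saddle point itself has C8-C4 at 2.09 Å at the transition state. The forecast of 2.15 Å for C8-C4 turned out 0.06 Å too long, which counts as a hit. The other new bond stands as C1-C6 at 2.53 Å. The forecast of 2.40 Å for C1-C6 turned out 0.13 Å too short, which counts as a hit. The motion across the saddle divides between them: of the stretching of the two forming bonds in the imaginary mode, C8-C4 makes up 70%.

Which pairing of frontier orbitals lies closer in energy? The gap from the HOMO of partner B to the LUMO of partner A at B3LYP-D3(BJ)/def2-SVP, 6.3 eV, is larger than the gap from the HOMO of partner A to the LUMO of partner B at B3LYP-D3(BJ)/def2-SVP, 4.5 eV.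

How far has the bonding come at the saddle point? The bond orders are of Wiberg's kind, in the IAO basis and the charges are IAO charges, at B3LYP-D3(BJ)/def2-SVP. The new bonds stand as C8-C4 with a bond order of 0.41 at the transition state and C1-C6 with a bond order of 0.20. In the frame of partner A the structure has C2-C5 with a bond order of 1.26, C8-C2 with a bond order of 1.47 and C5-C1 with a bond order of 1.61. The alkyne unit has C4-C6 with a bond order of 2.44. The two new bonds stand at a synchronicity of 0.68 at the transition state. C8-C4 has covered 39% of the way to its product bond order at the transition state, and C1-C6 has covered 20% of the way to its product bond order. The two forming bonds have made 30% of their change in bond order on average. The blind forecast that the transition state would be central does not hold: this is an early transition state.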